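How do I read this step from its structures, and what margin do I keep on its barrier when I estimate a further step?

Start with what sits on the reacting atoms, as drawn in `C1C[N+:7]([O-:6])=[CH:5]C1.FC(F)(F)[N:3]=[CH2:8]>>FC(F)(F)[N:3]1[O:6][N:7]2CCC[C@H:5]2[CH2:8]1`. The step drawn here, read from left to right, is a 1,3-dipolar cycloaddition of a nitrone to an imine. This way round is one of two ways in which these two partners could add; calculation alone does not settle which way such partners take in an experiment.

Take the nitrone `C1C[N+:7]([O-:6])=[CH:5]C1`. It is a five-membered ring of N7, C5 and three methylene carbons. N7 carries a formal plus charge, a double bond to C5, a ring methylene and O6, which bears the formal minus charge. C5 carries one hydrogen and a ring methylene. The imine `FC(F)(F)[N:3]=[CH2:8]` has a methylene end, C8, with two hydrogens and a double bond to N3, and N3 carries the trifluoromethyl group. Now the bonds: C5-C8 forms and O6-N3 forms. C5-N7 drops to a single bond, and C8-N3 drops to a single bond. The product `FC(F)(F)[N:3]1[CH2:8][C@@H:5]2CCC[N:7]2[O:6]1` has a new five-membered ring of N3, O6, N7, C5 and C8, fused to the old ring along C5-N7, and it has no formal charges. N3 now bears O6, C8 and the trifluoromethyl group; C5 bears C8, N7, a ring methylene and one hydrogen; O6 links N3 to N7.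

In this class two molecules meet at the saddle point; level, geometries and harmonic frequencies: B3LYP-D3(BJ)/def2-SVP; ideal gases, 298.15 K, 1 atm each; barriers count from the separated molecules. A Gibbs free energy of activation adds to the electronic barrier the changes in zero-point energy, thermal enthalpy and, times minus the temperature, entropy. +14.6 kcal/mol: that is the correction of this step, whose barrier is 7.9 kcal/mol in electronic energy and 22.5 kcal/mol in free energy. The entropy term alone comes to +13.6 kcal/mol: at the saddle point two molecules move as one unit, and free motion has turned into vibration. 65 steps counted for the class: a median correction of +15.0 kcal/mol, four in five between +14.4 kcal/mol and +15.8 kcal/mol; this step's correction lies inside that range. Once 15.0 kcal/mol was added, the electronic barrier came within the margin, 0.8 kcal/mol, of the barrier in free energy in at least four of five counted steps; estimate a further step likewise. Checked on this step itself: 22.9 kcal/mol from the rule, 22.5 kcal/mol from the calculation, a distance of 0.4 kcal/mol, inside the margin.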